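Bonds to make in `COC(=O)[N:4]=[N+:2]=[N-:6].CN(C)C(=O)[CH:9]=[CH2:3]>>COC(=O)[N:4]1[N:2]=[N:6][CH2:3][C@H:9]1C(=O)N(C)C`: N4-C9 forms and N6-C3 forms, and no bond is drawn as breaking. C9-C3 drops to a single bond, and N4-N2 drops to a single bond as well.

Reading the drawing further: the ester group stays on N4, the dimethylamide group stays on C9, and C3 is the methylene end of the alkene. The formal charges on N2 and N6 are gone in the product, where those two atoms are joined by a double bond. C9 ends up as a stereocentre.

The step drawn here, read from left to right, is a 1,3-dipolar cycloaddition of an azide to an alkene.

The transition state has the reacting atoms in a ring of five atoms, and a carbonyl group is s-cis to the reacting double bond beside it. Things to pin down for later: how high is that saddle point, counted from which starting point, how far does the number move when the same geometries go through other methods, and what does a continuum medium do to it?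

To put any number down I need the convention: here the level is ωB97M-V/def2-TZVP//B3LYP-D3(BJ)/def2-SVP in the gas phase, energies are told in electronic energy and a barrier is measured from the separated molecules, save where something else is named. Start with the plain case. The saddle point stands at a 16.4 kcal/mol barrier in electronic energy above the separated molecules at ωB97M-V/def2-TZVP//B3LYP-D3(BJ)/def2-SVP in the gas phase.

The two partners also form a complex on the way in, and that minimum is a starting point of its own. The same saddle point carries a 24.2 kcal/mol barrier in electronic energy above the complex of the two partners at ωB97M-V/def2-TZVP//B3LYP-D3(BJ)/def2-SVP in the gas phase. Now the gap between the two zeros, on the method that made the geometries. Counted from the complex of the two partners the barrier in electronic energy at B3LYP-D3(BJ)/def2-SVP in the gas phase is 11.6 kcal/mol higher than counted from the separated molecules. One caution: in a basis of this size each partner borrows the other's basis functions once the two are close, which lowers the complex and the transition state by a few kcal/mol against the separated molecules (basis-set superposition).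

Next question: same structures, other methods. Keep the stationary points fixed and change only the energy evaluation. With the saddle point and the minima on both sides kept as optimised at B3LYP-D3(BJ)/def2-SVP, the barrier in electronic energy above the separated molecules in the gas phase comes to 9.0 kcal/mol at B3LYP-D3(BJ)/def2-SVP, 13.2 kcal/mol at M06-2X/6-31G(d), 9.3 kcal/mol at PBE0-D3(BJ)/def2-SVP, 18.9 kcal/mol at ωB97X-D/def2-TZVP and 16.4 kcal/mol at ωB97M-V/def2-TZVP.

Now one shift at a time, each against the method that made the geometries. From B3LYP-D3(BJ)/def2-SVP to M06-2X/6-31G(d)//B3LYP-D3(BJ)/def2-SVP the barrier, counted from the separated molecules, rises by 4.2 kcal/mol; both barriers are in electronic energy in the gas phase. Next in line, from B3LYP-D3(BJ)/def2-SVP to PBE0-D3(BJ)/def2-SVP//B3LYP-D3(BJ)/def2-SVP the barrier, counted from the separated molecules, moves by 0.3 kcal/mol: the two values count as about the same; both barriers are in electronic energy in the gas phase. Last of the three, from B3LYP-D3(BJ)/def2-SVP to ωB97X-D/def2-TZVP//B3LYP-D3(BJ)/def2-SVP the barrier, counted from the separated molecules, rises by 9.9 kcal/mol; both barriers are in electronic energy in the gas phase.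

The medium comes at the end, with four continuum cases to note. The barrier, counted from the separated molecules, rises by 2.8 kcal/mol on the way from the gas phase into a conductor-like polarizable continuum model of acetonitrile, at B3LYP-D3(BJ)/def2-SVP, in electronic energy. Beside that case, the barrier, counted from the separated molecules, rises by 1.1 kcal/mol on the way from the gas phase into the SMD (solvation model based on density) continuum model of acetonitrile, at B3LYP-D3(BJ)/def2-SVP, in electronic energy. Then the other solvent: the barrier, counted from the separated molecules, rises by 1.6 kcal/mol on the way from the gas phase into a conductor-like polarizable continuum model of toluene, at B3LYP-D3(BJ)/def2-SVP, in electronic energy. Its second model makes the fourth case: the barrier, counted from the separated molecules, moves by 0.3 kcal/mol on the way from the gas phase into the SMD (solvation model based on density) continuum model of toluene, at B3LYP-D3(BJ)/def2-SVP, in electronic energy: the two values count as about the same.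

Where the step leads is the final thing to note. The path shows a reaction energy of -18.9 kcal/mol in electronic energy between the minima at the two ends of the path at B3LYP-D3(BJ)/def2-SVP in the gas phase. The step carries a reaction energy of -24.3 kcal/mol in electronic energy between the minima at the two ends of the path at ωB97M-V/def2-TZVP//B3LYP-D3(BJ)/def2-SVP in the gas phase.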